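Take the drawn structures first: `C1CN=C(c2ccc(cc2S)N(C)C)[NH:9][CH2:3]1.O=C1[N:8]([O:4])C(=O)c2ccccc12>>Sc1c(ccc(N(C)C)c1)C1[NH:9][CH:3]CCN=1.[OH:4][N:8]1C(=O)c2c(cccc2)C1=O`. The substrate holds a six-membered ring with two nitrogen atoms, attached to a benzene ring that bears a dimethylamino group and a thiol group. On the left of the arrow, H3 sits on C3, and C3 is bonded to N9. The phthalimide oxyl carries its unpaired electron on O4, which is bonded to N8. Across the arrow, C3-H3 breaks and H3-O4 forms. The drawing shows a hydrogen atom transfer to the phthalimide N-oxyl radical.

What has to be known before any number appears? How readily does O4 take a hydrogen atom, and how firmly does C3 keep it? The forecaster was given the drawings, the changing bonds, the method and the questions, and no number. The forecaster mistakenly reasoned that the H3-O4 bond would be fairly weak for its kind because the two carbonyl groups should draw electron density from N8, a pull that in fact makes the bond strong for a hydroxylamine. It judged the phthalimide oxyl to be moderately reactive and roughly matched in strength with the bond under attack. The forecaster expected the lone pair on N9 to help the radical at C3. That help should be weakened by delocalisation of the lone pair into the amidine and, the forecaster wrongly supposed, the aryl ring, which is only cross-conjugated with N9. The forecaster concluded that C3-H3 would be clearly weaker than an ordinary secondary bond and that the step would be about thermoneutral or slightly uphill. The forecaster argued that charge flowing from the substrate to the imide should lower the barrier. Loss of zero-point energy should lower it further. An ordered transition state should raise the free energy. The forecaster reasoned that a nearly thermoneutral transfer should have a nearly symmetric transition state. The forecaster expected H3 to sit a little nearer O4 because bonds to oxygen should be intrinsically shorter.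

How high does the barrier lie, then? The zero is the two partners' complex, in gas-phase free energy (1 atm, 298 K, Grimme's treatment of low modes). The source of both energies and geometries is a neural network potential named OrbMol v2. The potential aims to copy ωB97M-V with def2-TZVPD. A small network trained on related steps at the potential's target DFT level corrected each electronic energy. The step faces a barrier that comes to 17.0 kcal/mol. The blind guess of 13.0 kcal/mol for the barrier proved 4.0 kcal/mol too low. What separates the two sides of the arrow? The computation shows a 6.4 kcal/mol reaction energy from the first minimum to the last, where the products stay together as one complex. At this level and from this zero, the step lies further uphill than the forecaster guessed. Only one starting arrangement and conformer of the partners was followed.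

What of the bonds next to the reacting atoms? The bond between C3 and N9 appears as C3-N9 at 1.46 Å at the path's start, C3-N9 at 1.40 Å at the saddle point and C3-N9 at 1.38 Å at the path's end. The bond between N8 and O4 appears as N8-O4 at 1.25 Å at the path's reactant end, N8-O4 at 1.32 Å in the transition structure and N8-O4 at 1.37 Å at the product end of the path.

Where, finally, does H3 stand at the transition state? On the carbon side, the calculation returns C3-H3 measuring 1.09 Å at the path's reactant end, set beside C3-H3 of length 1.29 Å at the transition state. The guess of 1.29 Å for C3-H3 came out right to the printed digit. On the oxygen side, it has H3-O4 at 0.98 Å at the path's product end, set beside H3-O4 at 1.28 Å at the saddle point. The guess of 1.22 Å for H3-O4 turned out 0.06 Å too short. The drawing leaves out a hydrogen bond from a hydrogen on nitrogen that stays on its atom to a carbonyl oxygen (two bonds from N8), present at the start and at the end. The correction enters the electronic energy only, and the thermal terms are the potential's own.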